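`[N:7]1([NH:4]C([C@H](NC(c2cc(ccc2)Cl)=O)CCC(O)=O)=O)[CH2:3][CH2:6][C:9]([CH3:5])([CH2:1][CH2:8]1)[CH3:2]`

I begin with what hangs on the ring. On N7 sits N4, the nitrogen of an amide arm that runs out to a carboxylic acid and a chlorophenyl amide. On C9 sit C2 and C5, a pair of methyl groups. C3 and C8 flank N7, and C6 and C1 flank C9. Here is the molecule. `[N:7]1([NH:4]C([C@H](NC(c2cc(ccc2)Cl)=O)CCC(O)=O)=O)[CH2:3][CH2:6][C:9]([CH3:5])([CH2:1][CH2:8]1)[CH3:2]` The moving part is the ring itself: C1-C8-N7-C3-C6-C9. The step is a piperidine ring moving out of its chair. I need numbers for this step. The energies and coordinates were produced by OrbMol v2, a neural network potential. First I fix the start. In the chair, N4 on N7 is axial, C5 on C9 is axial and C2 on C9 is equatorial. The path starts from this chair, which need not be the lower one. The ring sets out as a chair and finishes as a twist-boat.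

The forecaster began from the ordinary chair to twist-boat change of a cyclohexane-like ring, treating this saturated amine as that baseline. It reasoned that the start was not the best chair, as the acylhydrazine arm on N7 lay over the ring and rubbed against axial hydrogens, and that this strain would ease as the ring twisted while N7 shifted its pyramid cheaply. Those effects were taken to lower the end point and slightly lower the crest, counted from the start. The gem-dimethyl carbon C9 pulled the other way, for although axial C5 eased its contacts in the twist-boat, torsions around a quaternary centre resisted flattening and eclipsing C2 and C5 with ring neighbours near the crest cost energy. The ring nitrogen, lacking a substituent that carbon carries, was thought to trim torsional costs, and the distant side chain with its acid and amides was left to follow. The forecaster settled on a barrier a little below the carbocycle value and a twist-boat somewhat above the start.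

Now I turn to what the calculation found. Values are gas-phase electronic energy, counted from the starting minimum. The path takes a climb of 11.6 kcal/mol to the saddle point. The path was traced from a single initial conformer. The guess of 9.5 kcal/mol for the barrier came out 2.1 kcal/mol too low. Counted from the start, the final form is 5.5 kcal/mol higher. For the end minus the start the guess came to 4.5 kcal/mol, 1.0 kcal/mol too low. From there I read a return barrier of 6.1 kcal/mol. The potential aims to copy ωB97M-V in def2-TZVPD. Next I check the ring's shape along the path. The ring's puckering amplitude is 0.53 Å in the chair, 0.55 Å in the transition structure and 0.78 Å in the twist-boat. The angle sum at N7 reads 334° in the transition state, against about 330° in the chair and about 335° in the twist-boat. The opposite chair lies beyond this step and was not computed.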